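A: The forecaster saw the structures, the bonds that change, the level, the medium and what was asked. It saw no number of the calculation. The step as drawn is `C[Si](C)(C)[C:7]1=[CH:4][CH:8]=[CH:1][C@:2]1(C)[CH:3]=O>>C[Si](C)(C)[C:7]1=[C:2](C)[C@@H:1]([CH:3]=O)[CH:8]=[CH:4]1`.

B: What can anyone read off that drawing before any energy comes in?

A: Each side has a five-membered carbon ring. In the reactant, C2 is the saturated ring carbon, and it carries a methyl group and the formyl carbon C3. The trimethylsilyl group stands on C7, next to C2. The ring double bonds are drawn at C7-C4 and C8-C1.

B: And on the product side?

A: C3 stands on C1, which carries a hydrogen, and the methyl group remains on C2. C3-C1 forms and C3-C2 breaks. C2-C7 rises to a double bond, and C8-C4 rises to a double bond. C1-C8 drops to a single bond, and C4-C7 drops to a single bond.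

B: What is the step called?

A: The step drawn here, read from left to right, is a [1,5]-sigmatropic shift of an acyl group around a cyclopentadiene ring.

B: What did the forecaster make of the formyl group?

A: The forecaster reasoned that six electrons would move around a cyclic array with no intermediate. It reasoned that the migrating group would matter most. The forecaster thought that the carbonyl of the formyl group could overlap with the breaking and forming bonds at the transition state. That overlap should stabilise the cyclic transition state relative to a migrating alkyl group.

B: Where would that leave the barrier?

A: The forecaster expected a barrier below that of an alkyl shift and comparable to or below that of a hydrogen shift.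

B: And the geometry?

A: The forecaster pictured C3 bridging C1 and C2 at nearly equal distances, so it expected a central transition state. The forecaster guessed a figure for the barrier and a length for each of the two bonds at C3.

B: Then the calculation. What does the saddle point look like?

A: The saddle point has a single imaginary frequency of 460i cm-1. For the new bond the calculation has C3-C1 at 1.53 Å at the product end of the path and C3-C1 at 1.85 Å at the transition state. The forecast of 2.18 Å for C3-C1 turned out 0.33 Å too long. For the bond that breaks, the optimised structures have C3-C2 at 1.55 Å at the reactant end of the path and C3-C2 at 1.87 Å at the transition state. The forecast of 2.10 Å for C3-C2 turned out 0.23 Å too long. Bond orders are Wiberg bond orders in the IAO basis and charges are IAO charges, at B3LYP-D3(BJ)/def2-SVP.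

B: How far have the two bonds at C3 come at that point?

A: The saddle point has C3-C1 with a bond order of 0.47 at the transition state and C3-C2 with a bond order of 0.44. C3-C1 stands at 48% of its change in bond order, and C3-C2 stands at 54% of its change in bond order. The two forming and breaking bonds have made 51% of their change in bond order on average. The blind forecast that the transition state would be central holds: the transition state is central.

B: What does the path do between its two ends?

A: The path has a single stage. Along the path C3-C2 and C3-C1 change together. Of the stretching of the two forming and breaking bonds in the imaginary mode, C3-C1 makes up 52%.

B: And the ring bonds at the saddle point?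

A: The ring has C2-C7 with a bond order of 1.27 at the transition state and C8-C4 with a bond order of 1.45. Beside them stand C1-C8 with a bond order of 1.30 and C4-C7 with a bond order of 1.40.

B: Where does the charge sit on the three carbons at the centre of the step?

A: The migrating carbon has C3 with a charge of 0.27 e at the reactant end of the path and C3 with a charge of 0.27 e at the transition state. The carbon it leaves has C2 with a charge of -0.01 e at the reactant end of the path and C2 with a charge of 0.02 e at the transition state. The carbon it reaches has C1 with a charge of -0.14 e at the reactant end of the path and C1 with a charge of -0.15 e at the transition state.

B: That leaves the energy. How high is the climb?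

A: The setting, unless another is named: enthalpy, ωB97M-V/def2-TZVP//B3LYP-D3(BJ)/def2-SVP, the gas phase, with a barrier measured from the reactant at its lowest located minimum. The calculation gives a 14.2 kcal/mol barrier in enthalpy above the reactant at its lowest located minimum at ωB97M-V/def2-TZVP//B3LYP-D3(BJ)/def2-SVP in the gas phase. The blind forecast of 24.0 kcal/mol for the barrier in enthalpy above the reactant at its lowest located minimum at ωB97M-V/def2-TZVP//B3LYP-D3(BJ)/def2-SVP in the gas phase turned out 9.8 kcal/mol too high.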